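From `C[C:4]([CH:3]=[CH2:7])=[CH2:8].C[C:5](c1ccccc1)=[S:9]>>C[C:4]1=[CH:3][CH2:7][S:9][C@@:5](C)(c2ccccc2)[CH2:8]1` the job is plain: two bonds have to be made, C8-C5 and C7-S9, and none has to be broken. As drawn, from left to right, this step is a hetero-Diels-Alder reaction of a diene with a thiocarbonyl compound. The diene `[CH2:7]=[CH:3][C:4](=[CH2:8])C` is a chain of four carbons, C8, C4, C3 and C7, with a methyl group on C4; C8 and C7 are its two methylene ends. The thiocarbonyl compound `C[C:5](=[S:9])c1ccccc1` has C5 double-bonded to S9, and C5 also bears a methyl group and a phenyl ring. As the new bonds form, C8-C4, C3-C7 and C5-S9 each drops to a single bond, and C4-C3 rises to a double bond. The product `C[C:4]1=[CH:3][CH2:7][S:9][C@@:5](C)(c2ccccc2)[CH2:8]1` contains a new six-membered ring with one sulfur atom in it. S9 now bears C7 and C5, and C5 is a stereocentre carrying S9, C8, the methyl group and the phenyl ring. The transition state in the calculation is endo, with phenyl as the reference group, and at the saddle point the reacting atoms form a ring of six atoms. Barriers from the separated molecules, in electronic energy, in the gas phase, on geometries optimised at B3LYP-D3(BJ)/def2-SVP. -13.7 kcal/mol: by so much this step's barrier moves from B3LYP/def2-SVP, 19.8 kcal/mol, to B3LYP-D3(BJ)/def2-SVP, 6.1 kcal/mol. In its class 148 steps are computed alike, median move -12.4 kcal/mol; between -14.7 kcal/mol and -9.6 kcal/mol fall eight of ten moves: this step lies inside that span. On a next step computed alike the B3LYP/def2-SVP barrier and the class's median together estimate the barrier that B3LYP-D3(BJ)/def2-SVP would give, allowance 2.8 kcal/mol: for eight of ten or more of the counted steps the allowance was enough. By themselves this step's two barriers differ by 13.7 kcal/mol; the class's median added gives a sum of 7.4 kcal/mol, 1.3 kcal/mol away: within the allowance. This step is itself among the 148 steps counted.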